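One molecule, `CS[C:5](=[S:4])[O:6][CH2:11][CH2:1][O:12][C:10](C)=[O:3]`, stands at the start of both paths. A chain of two carbons, C11 and C1, bears an oxygen on each carbon. O6 on C11 leads to C5, which bears a methylthio group and a double bond to the sulfur S4. The oxygen on C1 belongs to an acetate group. Each of the two groups has a double-bonded atom, sulfur in one and oxygen in the other, and each can take a hydrogen from the other carbon of the chain while its own link to the chain opens. The group that takes the hydrogen is the group that leaves. What differs between the paths is which group does this.

On path 1 the sulfur-bearing group acts: `CS[C:5](=[S:4])[O:6][CH2:11][CH2:1]OC(C)=O>>CS[C:5]([SH:4])=[O:6].CC(=O)O[CH:1]=[CH2:11]`. H1-S4 forms; H1-C1 and C11-O6 break. C1-C11 rises to a double bond, O6-C5 rises to a double bond and C5-S4 drops to a single bond. The products are `CSC(=O)S` and `C=COC(C)=O`, an alkene that keeps the acetate group.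

On path 2 the acetate group acts: `CSC(=S)O[CH2:11][CH2:1][O:12][C:10](C)=[O:3]>>CSC(=S)O[CH:11]=[CH2:1].C[C:10](=[O:12])[OH:3]`. Here O3 is the carbonyl oxygen of that group, and O12 is the oxygen on C1. H11-O3 forms; H11-C11 and C1-O12 break. C11-C1 rises to a double bond, O12-C10 rises to a double bond and C10-O3 drops to a single bond. The products are `C=COC(=S)SC`, an alkene that keeps the sulfur-bearing group, and `CC(=O)O`. On both paths the reacting atoms form a ring of six atoms at the transition state. Three questions stand open. How far do the changing bonds come at each transition state, how high is each barrier, and which path does the calculation favour?

Take path 1 to its saddle point. Which lengths describe that structure? The optimised geometry has H1-S4 at 1.75 Å and H1-C1 at 1.27 Å and C11-O6 at 2.03 Å at the transition state of path 1. How far have those bonds changed? The bond orders are of Wiberg's kind, in the IAO basis, at B3LYP-D3(BJ)/def2-SVP. On that measure, the three forming and breaking bonds have made 47% of their change in bond order on average at the transition state of path 1.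

Path 2 meets the same two questions. The computed saddle point has H11-O3 at 1.23 Å and H11-C11 at 1.39 Å and C1-O12 at 1.91 Å at the transition state of path 2. As for the progress, the three forming and breaking bonds have made 54% of their change in bond order on average.

How high are the two barriers? Barriers are counted from the reactant at its lowest located minimum; unless something else is named they are given in electronic energy, in the gas phase, at ωB97M-V/def2-TZVP//B3LYP-D3(BJ)/def2-SVP. From path 2 to path 1 the barrier in electronic energy above the reactant at its lowest located minimum at ωB97M-V/def2-TZVP//B3LYP-D3(BJ)/def2-SVP in the gas phase goes down by 4.4 kcal/mol, from 53.6 kcal/mol to 49.2 kcal/mol.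

What does that gap mean for the fork? Path 1 is favoured over path 2, of the paths computed.

Each path ends in two separate molecules, and these can be set against the starting molecule. How do the two product sides compare? The reaction energy in electronic energy between the separate, relaxed molecules of the two sides at ωB97M-V/def2-TZVP//B3LYP-D3(BJ)/def2-SVP in the gas phase on path 2, 16.4 kcal/mol, is higher than that on path 1, 11.5 kcal/mol.

Now to what sets the two saddle points apart. Which of them has its bonds further on the way? The mean share of their change in bond order that the three forming and breaking bonds have made at the transition state of path 2, 54%, is larger than that at the transition state of path 1, 47%.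

How evenly do the three bonds move on each path? The synchronicity at the transition state of path 2, 0.97, is larger than that at the transition state of path 1, 0.84.

On path 1, which of the two breaking bonds has come further? At the transition state of path 1, H1-C1 is less advanced than C11-O6.

And on path 2, how do the changing bonds stand to one another? At the transition state of path 2, H11-C11 and C1-O12 are about equally far along, and C1-O12 and H11-O3 are about equally far along at the transition state of path 2.

Does either saddle point sit close to its reactant or to its products? The transition state is central in both paths.

One more pair of barriers comes from the method used for the geometries. The barrier in electronic energy above the reactant at its lowest located minimum at B3LYP-D3(BJ)/def2-SVP in the gas phase on path 2, 50.0 kcal/mol, is higher than that on path 1, 42.7 kcal/mol.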